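Start at the reactant end, with every bond still as drawn. The reactant is `C[N:1](C)[CH:2](C)[N:6]=[C:9]=N`. C2 is a carbon with four different neighbours: a methyl group, a hydrogen, the dimethylamino nitrogen N1 and the nitrogen N6. N6 opens a cumulated chain, doubly bonded to C9, and C9 is doubly bonded in turn to a terminal nitrogen that carries a hydrogen. The product is `[H]/N=[C:9](/[N:6]=[CH:2]/C)[N:1](C)C`. There the dimethylamino group sits on C9, and C2 is left with its methyl group, its hydrogen and N6.

Reading one drawing against the other gives the list of changes. N1-C9 forms. C2-N1 breaks. N6-C9 drops to a single bond, and C2-N6 rises to a double bond. The dimethylamino group therefore moves from one end of the three-atom unit made of C2, N6 and C9 to the other end, while N6 stays bonded to both carbons. The reacting atoms N1, C2, N6 and C9 form a ring of four atoms at the transition state.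

That leaves several things open for someone planning to use this shift. How high is the barrier? Where on the path does the transition state lie? Does the amino group pass through a resting place on its way, or is the transfer done in one go? And how do the new bond to C9 and the old bond to C2 stand at given points along the way?

Two conventions are needed for what comes next. On the energies: unless something else is named, an energy here is an electronic energy at B3LYP-D3(BJ)/def2-SVP in the gas phase, and a barrier is counted from the minimum at the reactant end of the path. On the bonds: bond orders are Wiberg bond orders in the IAO basis.

The place to look at the start is the gap between N1 and C9, next to the bond that still holds N1 on C2. 1% into the stretch of the path in which the bonds change, the electronic energy at B3LYP-D3(BJ)/def2-SVP in the gas phase stands at 17.8 kcal/mol above the minimum at the reactant end of the path; N1-C9 is 2.17 Å long (bond order 0.09), C2-N1 is 1.47 Å long (0.97).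

The next thing to ask is where the top of the path is. According to the calculation, the transition state comes at 36% of the stretch of the path in which the bonds change. The climb to that point comes out as a 40.9 kcal/mol barrier in electronic energy above the minimum at the reactant end of the path at B3LYP-D3(BJ)/def2-SVP in the gas phase. A single-point energy on the same geometries yields a 39.6 kcal/mol barrier in electronic energy above the minimum at the reactant end of the path at ωB97M-V/def2-TZVP//B3LYP-D3(BJ)/def2-SVP in the gas phase. On the question of a resting place, the path has a single stage.

How far does each of the two bonds have to travel to reach the midpoint of its own change? For the new bond, N1-C9 reaches half of its change at 20% of the stretch of the path in which the bonds change. For the old one, C2-N1 reaches half of its change at 35% of that stretch.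

Beyond the top, the same two distances are again the ones to watch: the amino nitrogen against C9 on one side and against C2 on the other. 51% into the stretch of the path in which the bonds change, the electronic energy at B3LYP-D3(BJ)/def2-SVP in the gas phase stands at 33.7 kcal/mol above the minimum at the reactant end of the path; N1-C9 is 1.49 Å long (bond order 0.92), C2-N1 is 2.25 Å long (0.15).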